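State which bonds change in `C[C@@H:8]1[CH:3]=[C:2](c2ccccn2)[CH2:1][S:9]1(=O)=O>>C/[CH:8]=[CH:3]\[C:2](c1ccccn1)=[CH2:1].O=[S:9]=O`, and how high the barrier of this step is.

C8-S9 and C1-S9 have to break, and no bond between atoms that start apart has to be made. As drawn, from left to right, this step is a cheletropic loss of sulfur dioxide from a 3-sulfolene to a diene.

The reactant is a five-membered ring of S9, C1, C2, C3 and C8, with a double bond between C2 and C3. S9 carries two oxygens and leaves with them as sulfur dioxide. C1 is a methylene carbon. C8 is a stereocentre and bears a methyl group and one hydrogen. C3 bears one hydrogen. C2 bears a pyridine ring, attached through the ring carbon next to its nitrogen. In the open-chain diene, C8-C3 rises to a double bond, C2-C1 rises to a double bond, and C3-C2 drops to a single bond. C1 ends as a terminal methylene. The C8-C3 double bond is drawn cis, with the methyl group on C8 and C2 on C3 on the same side, and the stereocentre at C8 is gone.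

Barriers are told in electronic energy, at B3LYP-D3(BJ)/def2-SVP; barriers are heights above the reactant at its lowest located minimum; the structures are the gas-phase ones throughout, and a solvent model is laid on them in single-point calculations. This step's barrier is 24.3 kcal/mol in the gas phase and 25.1 kcal/mol in a conductor-like polarizable continuum model of toluene: the change of medium shifts the barrier by +0.8 kcal/mol. Among the steps counted for the class, 494 in all, the median shift of the barrier is +0.7 kcal/mol; eight of ten lie between +0.1 kcal/mol and +1.2 kcal/mol; this step is one of the counted; it lies within that span. If a further step of this class is in question, add 0.7 kcal/mol to the value in the gas phase, and the result estimates that step's barrier in the conductor-like model of toluene, plus or minus 0.6 kcal/mol (so far does the span reach from its median); the margin takes up the spread of the shift: how near a continuum model comes to a real solvent is another matter; with 0.6 kcal/mol of margin on 0.7 kcal/mol, eight cases of ten share the sign of the shift, while its size runs from +0.1 kcal/mol to +1.2 kcal/mol. With this step's own numbers the rule reads 24.3 kcal/mol plus 0.7 kcal/mol, or 25.0 kcal/mol; in the conductor-like model of toluene the calculation finds 25.1 kcal/mol, a distance of 0.1 kcal/mol, inside the margin; had nothing been added, 0.8 kcal/mol would lie between the two. This step's gas-phase barrier is better taken from ωB97M-V/def2-TZVP, which on the same geometries gives 38.9 kcal/mol.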